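Which bonds change in the step `CC[S:8]([CH2:5][CH3:6])=[N:2]S(=O)(=O)c1ccoc1>>[CH2:6]=[CH2:5].CC[S:8][NH:2]S(=O)(=O)c1ccoc1`, and what stands at its reacting atoms?

H6-N2 forms, while H6-C6 and C5-S8 break. As drawn, from left to right, this step is a syn elimination of a sulfilimine over five centres, the nitrogen taking the beta hydrogen, giving an alkene and a sulfenamide.

In the reactant, the sulfur S8 has three neighbours: N2, joined by a double bond, and the methylene carbons of two ethyl groups. One of these ethyl groups is the reacting one. Its methylene carbon C5 is bound to S8, and its methyl carbon C6 carries H6 and two further hydrogens. N2 has two neighbours, S8 and the sulfur of a sulfonyl group. That sulfonyl sulfur bears two oxygens and is joined to a carbon of a furan ring, a ring of five atoms with one oxygen among them.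

The step gives two molecules. In ethene, C6-C5 rises to a double bond, and C6 and C5 each bear two hydrogens. In the sulfenamide, N2 now bears the former H6 and is bound to S8 by a single bond, and S8 bears the second ethyl group and N2.

In this class one molecule passes through the saddle point; level, geometries and harmonic frequencies: B3LYP-D3(BJ)/def2-SVP, gas phase; both barriers count from the reactant at its lowest located minimum. The zero-point energy is the vibrational energy left at absolute zero; the saddle point's share less the starting point's is added to the electronic barrier. This step's barrier is 23.4 kcal/mol in electronic energy and 19.8 kcal/mol with zero-point energy: a correction of -3.6 kcal/mol. A median correction of -3.7 kcal/mol comes from 95 counted steps of the class; the range -3.9 kcal/mol to -3.5 kcal/mol covers four of five; the step told here lies inside that range. Expect a further step's barrier with zero-point energy to be its electronic barrier less 3.7 kcal/mol, with a margin of 0.2 kcal/mol, as in at least four of five counted steps of the class. For this step the median correction gives 19.7 kcal/mol, the computed barrier 19.8 kcal/mol: a gap of 0.1 kcal/mol, inside the margin. On the same geometries the more reliable ωB97M-V/def2-TZVP gives this step an electronic barrier of 35.3 kcal/mol.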